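Picture what the forecaster had on the desk: two drawn molecules, the list of bonds that change, and the method to be used. What was missing? Every number of the calculation. Start where it started, with the structures. The whole step is `C/[CH:4]=[CH:8]/[CH:2]=[CH2:3].O=C1N(C2CC2)C(=O)[CH:6]=[CH:7]1>>C[C@@H:4]1[CH:8]=[CH:2][CH2:3][C@@H:7]2C(=O)N(C3CC3)C(=O)[C@H:6]12`, and partner A is `[CH2:3]=[CH:2]/[CH:8]=[CH:4]/C`, which bears C2, C3, C4 and C8, and partner B is `O=C1[CH:7]=[CH:6]C(=O)N1C1CC1`, which bears C6 and C7. In partner A a methyl group stands on C4, while C3 is a methylene end. In partner B the atoms C6 and C7 sit in a five-membered ring between two carbonyl groups, and the ring nitrogen carries a cyclopropyl group. What has to happen? C3-C7 forms and C4-C6 forms, so a six-membered ring closes onto the five-membered one.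

Now the reasoning toward the guesses. The forecaster judged partner B to be strongly electron-poor and partner A to be mildly electron-rich through its methyl group. It reasoned that such a pairing should bring the barrier down against an unactivated case. The forecaster thought that partner B is symmetric, so that any imbalance between the two new bonds should come from partner A alone. The bond at the methylene end was expected to be the shorter one at the transition state, and the bond at the methyl-bearing carbon was expected to be somewhat longer. The forecaster argued that the bias of one methyl group should be small, so the difference in length should stay small too. It reasoned that activated partners and a strongly exothermic ring closure should give an early transition state with long forming bonds. For the free energy, the forecaster assumed an entropic price for joining two molecules, which should come on top of the electronic barrier.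

So much for the view from the structures alone; turn now to the optimised saddle point, where the reacting atoms form a ring of six atoms, endo, and the path runs in one stage. How long is the bond at the methylene end there? The geometry has C3-C7 at 2.21 Å at the transition state, and the forecast of 2.20 Å for C3-C7 was 0.01 Å too short, which counts as a hit. At the methyl-bearing carbon you find C4-C6 at 2.34 Å. The forecast of 2.30 Å for C4-C6 was 0.04 Å too short, which counts as a hit.

How far have these two bonds come? One convention before you read on: by bond order is meant the Wiberg bond order in the IAO basis, by charge the IAO charge, at B3LYP-D3(BJ)/def2-SVP. On that scale C3-C7 has covered 35% of the way to its product bond order at the transition state, and C4-C6 has covered 29% of the way to its product bond order. As for the place of the saddle point along the path, the blind forecast that the transition state would be early holds: the transition state is early.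

That leaves the height of the climb. A word on energies comes in here: unless something else is named, an energy here is a free energy (harmonic, 1 M) at ωB97M-V/def2-TZVP on geometries from B3LYP-D3(BJ)/def2-SVP in the gas phase, and a barrier is counted from the separated molecules. The calculation arrives at a 23.9 kcal/mol barrier in free energy (harmonic, 1 M) above the separated molecules at ωB97M-V/def2-TZVP//B3LYP-D3(BJ)/def2-SVP in the gas phase. Against that figure, the blind forecast of 22.0 kcal/mol for the barrier in free energy (harmonic, 1 M) above the separated molecules at ωB97M-V/def2-TZVP//B3LYP-D3(BJ)/def2-SVP in the gas phase was 1.9 kcal/mol too low, which counts as a hit.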